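`C[Se@@:1]([CH2:9][C:8](c1ccccc1)=[CH2:4])=[O:6]`

A methyl group, a doubly bonded oxygen, O6, and a methylene carbon, C9, sit on the selenium atom Se1 in the reaction `C[Se@@:1]([CH2:9][C:8](c1ccccc1)=[CH2:4])=[O:6]>>C[Se:1][O:6][CH2:4][C:8](c1ccccc1)=[CH2:9]`. As drawn, from left to right, this step is a [2,3]-sigmatropic rearrangement of an allylic sulfoxide or selenoxide (the Mislow-Evans type). The reactant is drawn with a defined configuration at Se1, and the product is drawn with no stereocentre. No atom on either side carries a formal charge, and each side is a single molecule made of the same atoms. C9 is joined to C8, which bears no hydrogen: its three partners are C9, a phenyl group and C4, a terminal methylene carbon held by a double bond. The phenyl group thus stands on the middle carbon of the chain of three carbons, and the two ends of that chain, C9 and C4, carry hydrogens and no carbon substituent. The methyl group stays on Se1 and the phenyl group stays on C8 on both sides of the reaction. One bond forms and one breaks. C4-O6 forms, linking the oxygen to the terminal carbon of the reactant, and C9-Se1 breaks, parting the selenium from the methylene carbon that held it. In the same step C8-C9 rises to a double bond, C4-C8 drops to a single bond and Se1-O6 drops to a single bond. At the saddle point the reacting atoms Se1, O6, C4, C8 and C9 form a ring of five atoms. In the product the oxygen bridges Se1 and C4, selenium bears the methyl group and O6 alone, and C9 is the new terminal methylene carbon. Both barriers are electronic energies in the gas phase, counted from the reactant at its lowest located minimum, on geometries from B3LYP-D3(BJ)/def2-SVP. This step's barrier is 9.8 kcal/mol at B3LYP/def2-SVP and 9.4 kcal/mol at B3LYP-D3(BJ)/def2-SVP: it moves by -0.4 kcal/mol. In its class, 99 steps computed alike, the same change comes to -0.8 kcal/mol in the median and to between -1.5 kcal/mol and +0.1 kcal/mol in eight of ten: this step lies inside that span. What to allow for on a next step of this class computed alike: 0.9 kcal/mol around the barrier at B3LYP/def2-SVP with the class's median added, as in eight of ten or more of these steps. On this step itself 9.8 kcal/mol with the median added gives 9.0 kcal/mol, 0.4 kcal/mol from the 9.4 kcal/mol at B3LYP-D3(BJ)/def2-SVP: within that allowance; with nothing added the two barriers lie 0.4 kcal/mol apart; this step is one of the 99 steps counted. B3LYP-D3(BJ)/def2-SVP puts this step's barrier too low: on the same geometries ωB97M-V/def2-TZVP gives 17.6 kcal/mol.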